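`C/[C:2](O)=[C:4](\N)[C:9](=[O:6])[NH:5]C`

Two bonds must change places in this step: N5-C2 forms and N5-C9 breaks. In the reactant `C/[C:2](O)=[C:4](\N)[C:9](=[O:6])[NH:5]C` the methylamino nitrogen N5 is bonded to the carbonyl carbon C9, which bears O6 and is attached to C4. C4 carries an amino group and is drawn with a double bond to C2, the carbon that holds a methyl group and a hydroxyl group. In the product `C[C:2](O)([C:4](N)=[C:9]=[O:6])[NH:5]C` N5 stands on C2, which now has four single bonds: to its methyl group, to its hydroxyl group, to N5 and to C4. The drawn structures show what goes with the migration. C4-C2 drops to a single bond, and C9-C4 rises to a double bond. C9 is left with two neighbours only, C4 and O6, each joined to it by a double bond. The nitrogen thus moves from one end of the three-carbon chain C9, C4, C2 to the other end, and it keeps its hydrogen and its methyl group throughout.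

At the saddle point the reacting atoms N5, C9, C4 and C2 form a ring of four atoms. The saddle point and the minima on both sides of it were optimised at B3LYP-D3(BJ)/def2-SVP in the gas phase; each of the other levels enters as a single point on those geometries. What remains open can be put as questions. How high is the climb to this four-membered arrangement? By how much does that number move when the level is changed while the geometries stay as they are? How far above or below the reactant does the product lie?

A convention comes before any energy: unless something else is named, an energy here is an electronic energy at B3LYP-D3(BJ)/def2-SVP in the gas phase, and a barrier is counted from the minimum at the reactant end of the path.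

The shifts are taken in the order of the levels' names. The dispersion term comes at the start of the series: at B3LYP-D3(BJ)/def2-SVP, in electronic energy, the D3(BJ) dispersion term moves the barrier, counted from the minimum at the reactant end of the path, by 0.3 kcal/mol, which counts as about the same. Going on to the next level, set against B3LYP-D3(BJ)/def2-SVP, M06-2X/def2-TZVP//B3LYP-D3(BJ)/def2-SVP moves the barrier, counted from the minimum at the reactant end of the path, by 0.6 kcal/mol, which counts as about the same, both in electronic energy in the gas phase. For the remaining level, set against B3LYP-D3(BJ)/def2-SVP, ωB97M-V/def2-TZVP//B3LYP-D3(BJ)/def2-SVP lowers the barrier, counted from the minimum at the reactant end of the path, by 1.4 kcal/mol, both in electronic energy in the gas phase.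

The barriers themselves stand in the same order. According to the calculations, the barrier in electronic energy above the minimum at the reactant end of the path in the gas phase, always with the saddle point and the minima on both sides as optimised at B3LYP-D3(BJ)/def2-SVP, comes to 50.1 kcal/mol at B3LYP-D3(BJ)/def2-SVP, 50.4 kcal/mol at B3LYP/def2-SVP, 50.6 kcal/mol at M06-2X/def2-TZVP and 48.7 kcal/mol at ωB97M-V/def2-TZVP.

The reaction energies of the migration form a series of their own. At the geometry's own level the calculation gives a 32.7 kcal/mol reaction energy in electronic energy between the minima at the two ends of the path at B3LYP-D3(BJ)/def2-SVP in the gas phase. With the dispersion term left out it gives a 33.0 kcal/mol reaction energy in electronic energy between the minima at the two ends of the path at B3LYP/def2-SVP//B3LYP-D3(BJ)/def2-SVP in the gas phase. The next single points give a 27.3 kcal/mol reaction energy in electronic energy between the minima at the two ends of the path at M06-2X/def2-TZVP//B3LYP-D3(BJ)/def2-SVP in the gas phase. The series closes with a 27.0 kcal/mol reaction energy in electronic energy between the minima at the two ends of the path at ωB97M-V/def2-TZVP//B3LYP-D3(BJ)/def2-SVP in the gas phase.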